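The cyanomethyl member: `[N-:4]=[N+:7]=[O:9].C/[CH:3]=[CH:8]/CC#N>>C[C@@H:3]1[O:9][N:7]=[N:4][C@H:8]1CC#N`. The tert-butoxy member: `[N-:4]=[N+:7]=[O:9].CC(C)(C)O/[CH:8]=[CH:3]/C>>CC(C)(C)O[C@H:8]1[N:4]=[N:7][O:9][C@@H:3]1C`. Taken from left to right as drawn, each of the two reactions is a 1,3-dipolar cycloaddition of nitrous oxide to an alkene.

Same in the cyanomethyl member and the tert-butoxy member: the left-hand side is nitrous oxide plus one alkene, two separate molecules. The nitrous oxide is the chain N4, N7, O9, drawn with a negative charge on N4 and a positive charge on N7. The alkene has its double bond between C3 and C8, and C3 carries a methyl group. The right-hand side is one molecule, a five-membered ring running C3, O9, N7, N4, C8 and back to C3, and it carries no formal charges. Two bonds form, O9-C3 and N4-C8. C3-C8 drops to a single bond, O9-N7 drops to a single bond, and no bond is broken outright. Note to self: the one group that changes is the one on C8. In the cyanomethyl member it is a methylene carrying a cyano group, joined to C8 through the methylene carbon. In the tert-butoxy member it is a tert-butyl group on an oxygen, joined to C8 through that oxygen. On the left-hand side this group stands on the alkene carbon C8, an atom whose bonds change. On the right-hand side it stands on the ring carbon C8, which is bonded to N4.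

Right-hand side less left-hand side, taken between the separate, relaxed molecules of the two sides: that is either member's reaction energy; lower means more negative or less positive, and a lower member is named only where the two differ by more than 1.0 kcal/mol; neither the kind of energy nor the medium changes: each number is an electronic reaction energy in the gas phase; at neither level is a structure relaxed again: reactants and products stand as optimised at B3LYP-D3(BJ)/def2-SVP. The reaction energies at B3LYP-D3(BJ)/def2-SVP are -8.0 kcal/mol (the cyanomethyl member) and -8.8 kcal/mol (the tert-butoxy member): a difference of 0.8 kcal/mol, too close to call. At ωB97M-V/def2-TZVP the cyanomethyl member shows a reaction energy of -12.6 kcal/mol, the tert-butoxy member one of -14.0 kcal/mol; the two differ by 1.4 kcal/mol, with the tert-butoxy member the lower. Run the tert-butoxy member's reaction forwards and the cyanomethyl member's backwards, on paper: the energy of that exchange is the tert-butoxy member's reaction energy less the cyanomethyl member's. Between B3LYP-D3(BJ)/def2-SVP and ωB97M-V/def2-TZVP the shifts in reaction energy are -4.6 kcal/mol for the cyanomethyl member, -5.2 kcal/mol for the tert-butoxy member; the difference reads -0.8 kcal/mol at B3LYP-D3(BJ)/def2-SVP and -1.4 kcal/mol at ωB97M-V/def2-TZVP and so changes by 0.6 kcal/mol. For this class the count runs over 245 pairs, which draw on 216 reactions: this change of level shifts a reaction energy by 4.7 kcal/mol and the difference within a pair by 0.6 kcal/mol, median sizes; in eight pairs out of ten the difference changes by at most 1.0 kcal/mol; 179 pairs can be ranked at B3LYP-D3(BJ)/def2-SVP, and at ωB97M-V/def2-TZVP the ranking is unchanged in 163, reversed in none and lost, as too close, in 16; this pair is one of the pairs counted for the class. If a further pair from the class is to be judged, estimate the difference at ωB97M-V/def2-TZVP by the one at B3LYP-D3(BJ)/def2-SVP; eight times out of ten the two lie within 1.0 kcal/mol; in 163 of the 179 ranked pairs the lower member stays the same; for a single reaction energy the median shift is 4.7 kcal/mol: at least twice a difference's 0.6 kcal/mol; agreement between the two settings is counted; the accuracy of either level is a separate matter. Carried over unchanged, this pair's difference would be off by 0.6 kcal/mol, within the 1.0 kcal/mol allowed; at B3LYP-D3(BJ)/def2-SVP no lower member can be named, while at ωB97M-V/def2-TZVP the tert-butoxy member lies lower.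

How often such an estimate holds was counted on some computed cases of the class; for further cases it may hold less often.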